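`[CH:8]#[N+:4][NH-:6].COC(=O)C[C:7](C)=[CH2:3]`

Five atoms make up the ring where the bonds change: C8, N4 and N6 from one molecule, C3 and C7 from the other. The step as drawn is `[CH:8]#[N+:4][NH-:6].COC(=O)C[C:7](C)=[CH2:3]>>COC(=O)C[C@:7]1(C)[NH:6][N:4]=[CH:8][CH2:3]1`. The step drawn here, read from left to right, is a 1,3-dipolar cycloaddition of a nitrile imine to an alkene.

Take the two partners in turn. The left one, `[CH:8]#[N+:4][NH-:6]`, is a chain of three heavy atoms. C8 carries one hydrogen and is drawn with a triple bond to N4. N4 carries the formal plus charge, and N6, which holds one hydrogen, carries the formal minus charge. The right one, `COC(=O)C[C:7](C)=[CH2:3]`, is an alkene with a bare methylene end: C3 has two hydrogens on it. The other alkene carbon, C7, carries a methyl group and a methylene that leads on to the ester group. The drawing pairs the ends in one way: C8 goes to C3, and N6 goes to C7.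

Two bonds form, C8-C3 and N6-C7. C3-C7 drops to a single bond. C8-N4 is drawn triple on the left and double on the right. The drawn product, `COC(=O)C[C@:7]1(C)[NH:6][N:4]=[CH:8][CH2:3]1`, is a five-membered ring with two nitrogens side by side. N6 still bears its hydrogen and is now bonded to C7, C3 is a ring methylene between C7 and C8, and C8 keeps its hydrogen. C7 now has four different groups on it, and the formal charges on N4 and N6 are gone.

Now the path itself, from the reactant end. By bond order is meant the Wiberg bond order in the IAO basis, by charge the IAO charge. The setting, unless another is named: electronic energy, B3LYP-D3(BJ)/def2-SVP, the gas phase, with a barrier measured from the complex of the two partners.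

The pairs to look at are C8 with C3 and N6 with C7. The point at 2% of the stretch of the path in which the bonds change has an electronic energy at B3LYP-D3(BJ)/def2-SVP in the gas phase of 7.6 kcal/mol above the complex of the two partners, with 2.68 Å for C8-C3 (bond order 0.06), 2.75 Å for N6-C7 (0.05).

Where does the transition state lie? The transition state comes at 30% of the stretch of the path in which the bonds change.

How high does it stand? The calculation gives a 12.0 kcal/mol barrier above the complex of the two partners, in electronic energy at B3LYP-D3(BJ)/def2-SVP in the gas phase, beside a 13.2 kcal/mol barrier above the complex of the two partners, in electronic energy at ωB97M-V/def2-TZVP//B3LYP-D3(BJ)/def2-SVP in the gas phase.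

How far have the two forming bonds come at the transition state? Early or late is judged here by the bond orders: on average the two forming bonds have come 23% of their way at the transition state (early under 40%, late over 60%), which makes it early; the place on the way, in per cent of the stretch, is a second measure. The path runs in one stage.

Stay with the same two pairs, C8 with C3 and N6 with C7. The point at 51% of the stretch of the path in which the bonds change has an electronic energy at B3LYP-D3(BJ)/def2-SVP in the gas phase of 4.6 kcal/mol above the complex of the two partners, with 1.97 Å for C8-C3 (bond order 0.63), 2.31 Å for N6-C7 (0.42). The point at 51% of that stretch is not the path's end: its energy stands 60.8 kcal/mol above the minimum at the product end of the path. The step has a -56.2 kcal/mol reaction energy between the minima at the two ends of the path, in electronic energy at B3LYP-D3(BJ)/def2-SVP in the gas phase.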